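`COC(=O)[CH:8]=[N+:5]=[N-:1].COC[CH:4]=[CH2:6]`

Five atoms carry every change of bonding in this step: at the saddle point C8, N5, N1, C4 and C6 lie in a ring of five atoms, with the ester carbonyl group s-cis to the reacting C8-N5 double bond. The two molecules that bring them in are the diazo ester `COC(=O)[CH:8]=[N+:5]=[N-:1]` and the allyl ether `COC[CH:4]=[CH2:6]`. In the diazo ester, C8 bears the ester group and is joined to N5, which is joined in turn to the terminal N1. In the allyl ether, C4 bears the methoxymethyl group and C6 is the methylene end. Two bonds form: C8-C6 is a new bond, and N1-C4 is a new bond. C6-C4 drops to a single bond, and C8-N5 drops to a single bond. The outcome is `COC[C@H:4]1[N:1]=[N:5][C@H:8](C(=O)OC)[CH2:6]1`, a ring in which the two nitrogen atoms are still joined to each other.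

The saddle point and the minima on both sides were optimised at B3LYP-D3(BJ)/def2-SVP; the two further levels considered here were applied as single points on those structures. How does the barrier of this one step differ when it is evaluated at each of them? And what do the absolute values come to?

A convention comes before any energy: energies are given in electronic energy at B3LYP-D3(BJ)/def2-SVP in the gas phase, unless something else is named, and a barrier is counted from the separated molecules.

The shifts are taken in turn, each counted from the level of the geometries. For the level that keeps the basis set, the calculation finds that going from B3LYP-D3(BJ)/def2-SVP to PBE0-D3(BJ)/def2-SVP//B3LYP-D3(BJ)/def2-SVP, in electronic energy in the gas phase, moves the barrier, counted from the separated molecules, by 0.6 kcal/mol, which counts as about the same. For the remaining level, going from B3LYP-D3(BJ)/def2-SVP to ωB97X-D/def2-TZVP//B3LYP-D3(BJ)/def2-SVP, in electronic energy in the gas phase, raises the barrier, counted from the separated molecules, by 6.8 kcal/mol.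

As for the barriers themselves, in the same order, with the saddle point and the minima on both sides kept as optimised at B3LYP-D3(BJ)/def2-SVP, the barrier in electronic energy above the separated molecules in the gas phase comes to 13.5 kcal/mol at B3LYP-D3(BJ)/def2-SVP, 12.8 kcal/mol at PBE0-D3(BJ)/def2-SVP and 20.3 kcal/mol at ωB97X-D/def2-TZVP.

The reaction energies stand apart from these. The level of the geometries yields a reaction energy in electronic energy between the separate, relaxed molecules of the two sides at B3LYP-D3(BJ)/def2-SVP in the gas phase that comes to -30.6 kcal/mol. The second level returns a reaction energy in electronic energy between the separate, relaxed molecules of the two sides at PBE0-D3(BJ)/def2-SVP//B3LYP-D3(BJ)/def2-SVP in the gas phase that comes to -38.5 kcal/mol. The third level has a reaction energy in electronic energy between the separate, relaxed molecules of the two sides at ωB97X-D/def2-TZVP//B3LYP-D3(BJ)/def2-SVP in the gas phase that comes to -32.5 kcal/mol.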